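`O=[C:2]1[C@H:1]2[C@@H](c3ccccn3)C[C@H:4]([CH:6]=[CH:9]2)[O:8]1>>O=[C:2]=[O:8].c1ccc([C@H]2C[CH:4]=[CH:6][CH:9]=[CH:1]2)nc1`

`O=[C:2]1[C@H:1]2[C@@H](c3ccc(C(F)(F)F)cc3)C[C@H:4]([CH:6]=[CH:9]2)[O:8]1>>O=[C:2]=[O:8].FC(F)(F)c1ccc([C@H]2C[CH:4]=[CH:6][CH:9]=[CH:1]2)cc1`

The pair shown is made of two reactions of a single class: each time, from left to right as drawn, a retro-Diels-Alder loss of carbon dioxide from the bicyclic adduct of a 2-pyrone and an alkene.

Both reactions share one labelled core. The left-hand side of the 2-pyridyl member and that of the 4-(trifluoromethyl)phenyl member each hold a single bicyclic adduct, in which the bridgehead carbons C1 and C4 are linked by three bridges of two atoms each: the ester unit, with C2 bonded to C1 and O8 bonded to C4; the alkene unit, with C9 bonded to C1 and C6 bonded to C4; and a saturated bridge of one substituted carbon and one methylene carbon. The right-hand side of each holds two molecules: carbon dioxide, which contains C2 and O8, and a six-membered carbocycle with two carbon-carbon double bonds.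

The bonds change identically in both members. C1-C2 breaks, and C4-O8 breaks. O8-C2 rises to a double bond. C1-C9 rises to a double bond. C6-C4 rises to a double bond. C9-C6 drops to a single bond.

The one group that is changed is the substituent on the saturated bridge: a 2-pyridyl group in the 2-pyridyl member, a 4-(trifluoromethyl)phenyl group in the 4-(trifluoromethyl)phenyl member. On the left-hand side, the carbon bearing it is bonded directly to C1, which places the group next to an atom whose bonds change, while the methylene carbon separates that carbon from C4. On the right-hand side, the carbon bearing it is a saturated ring carbon bonded to C1, an end of one of the two double bonds.

The structures of reactants and products were optimised once, at B3LYP-D3(BJ)/def2-SVP, and their harmonic frequencies come from that level too; a difference of 1.0 kcal/mol or less is too close to call; above that, the lower reaction energy is the more negative or less positive one; only the kind of energy changes; level and medium stay B3LYP-D3(BJ)/def2-SVP and the gas phase; either member's reaction energy is a difference between the separate, relaxed molecules of the two sides: right-hand side less left-hand side; free energy is meant at 298.15 K, with each molecule as an ideal gas at 1 atm; both reactions split one molecule into two; the entropy gained with the new free motion enters only the free energy, with a minus sign.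

In electronic energy the 2-pyridyl member shows a reaction energy of -3.0 kcal/mol, the 4-(trifluoromethyl)phenyl member one of -3.5 kcal/mol, 0.5 kcal/mol from each other: no lower member is named.

In free energy, -18.3 kcal/mol is computed as the reaction energy of the 2-pyridyl member, -19.9 kcal/mol as that of the 4-(trifluoromethyl)phenyl member: the 4-(trifluoromethyl)phenyl member is lower in reaction energy by 1.6 kcal/mol.

The difference, the 4-(trifluoromethyl)phenyl member's reaction energy less the 2-pyridyl member's, is itself a reaction energy: that of a formal exchange, the 4-(trifluoromethyl)phenyl member's reaction run forwards and the 2-pyridyl member's run backwards.

As the kind of energy changes, the 2-pyridyl member's reaction energy shifts by -15.3 kcal/mol, the 4-(trifluoromethyl)phenyl member's by -16.4 kcal/mol; with its sign, the difference is -0.5 kcal/mol before and -1.6 kcal/mol after the change, 1.1 kcal/mol apart.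

Within the class (107 counted pairs from 109 reactions), signs aside, the median is 15.3 kcal/mol for a reaction energy's shift and 0.3 kcal/mol for a difference's change, and 0.8 kcal/mol bounds the change in eight pairs out of ten; 50 pairs can be ranked in electronic energy, and in free energy the ranking is unchanged in 47, reversed in none and lost, as too close, in 3; this pair is one of the pairs counted for the class.

Given a further pair from this class, carry the difference in electronic energy over unchanged; eight times out of ten the difference in free energy lies within 0.8 kcal/mol of that; the lower member stays the lower in 47 of 50 pairs that can be ranked; for a single reaction energy the median shift is 15.3 kcal/mol: at least twice a difference's 0.3 kcal/mol; agreement between the two settings is counted; the accuracy of the harmonic treatment is a separate matter.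

This pair: a change of 1.1 kcal/mol in the difference, outside the 0.8 kcal/mol that covers eight pairs in ten; no ranking can be given in electronic energy; in free energy the 4-(trifluoromethyl)phenyl member is the lower.

How often such an estimate holds was counted on some computed cases of the class; for further cases it may hold less often.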